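The question is how the C-acyl nitrile ylide on the left of this scheme reaches the oxazole on the right, and what the calculation finds along the way: `CO[C:6](=[O:3])[CH-:4][N+:9]#[C:5]c1ccccc1Cl>>CO[c:6]1[o:3][c:5](-c2ccccc2Cl)[n:9][cH:4]1`.

The structures come first. C6 belongs to the ester group: it carries the methoxy group and is doubly bonded to O3. C6 is joined to C4, the carbon with one hydrogen and the formal negative charge. C4 is joined to N9, the nitrogen with the formal positive charge. N9 is triply bonded to C5, and C5 carries the ortho-chlorophenyl ring. So a chain runs from O3 through C6, C4 and N9 to C5, and O3 and C5 are its two ends.

As drawn, from left to right, this step is a ring closure of a C-acyl nitrile ylide to an oxazole.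

The product is drawn with a five-membered ring. One new bond is drawn, C5-O3, and it closes that ring. C6-O3 drops to a single bond, and C4-C6 rises to a double bond. C5-N9, triple on the left, is drawn double in the ring on the right. The methoxy group stays on C6, and the ortho-chlorophenyl ring stays on C5.

As the measure of each bond, the bond orders are of Wiberg's kind, in the IAO basis. Three things are open: how high the barrier is, where the transition state lies, and how far C5-O3 has come there. What follows is electronic energy at B3LYP-D3(BJ)/def2-SVP in the gas phase, with each barrier counted from the minimum at the reactant end of the path, wherever nothing else is named.

C5-O3 is the bond to follow along the path. Looking at C5 and O3, the point at 25% of the stretch of the path in which the bonds change has an electronic energy at B3LYP-D3(BJ)/def2-SVP in the gas phase of 6.7 kcal/mol above the minimum at the reactant end of the path, with 2.37 Å for C5-O3 (bond order 0.16).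

Where does the transition state lie? The transition state comes at 40% of the stretch of the path in which the bonds change.

How high is it? The calculation gives a barrier of 7.2 kcal/mol in electronic energy above the minimum at the reactant end of the path at B3LYP-D3(BJ)/def2-SVP in the gas phase. Beside it stands a barrier of 6.3 kcal/mol in electronic energy above the minimum at the reactant end of the path at ωB97M-V/def2-TZVP//B3LYP-D3(BJ)/def2-SVP in the gas phase.

Is this transition state early or late? Early or late is judged here by the bond order: the forming bond has come 21% of its way at the transition state (early under 40%, late over 60%), which makes it early; the place on the way, in per cent of the stretch, is a second measure.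

The path has a single stage.

Back at C5-O3, the point at 51% of the stretch of the path in which the bonds change has an electronic energy at B3LYP-D3(BJ)/def2-SVP in the gas phase of 6.7 kcal/mol above the minimum at the reactant end of the path, with 2.08 Å for C5-O3 (bond order 0.35). At 51% of that stretch the path is not yet at its end: the energy there lies 25.5 kcal/mol above the minimum at the product end of the path. The step carries a -18.8 kcal/mol reaction energy in electronic energy between the minima at the two ends of the path at B3LYP-D3(BJ)/def2-SVP in the gas phase.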